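`O=[C:7]1[CH2:3][C@@H:5](c2ccccn2)[CH2:1]1`

What does this cyclobutanone with a pyridine ring on it come apart into, atom by atom?

The groups on the reacting ring are a carbonyl at C7 and a pyridine ring at C5, in the reaction as drawn: `O=[C:7]1[CH2:3][C@@H:5](c2ccccn2)[CH2:1]1>>O=[C:7]=[CH2:3].c1ccc([CH:5]=[CH2:1])nc1`. The step drawn here, read from left to right, is a [2+2] cycloreversion of a cyclobutanone to a ketene and an alkene.

On the left stands one molecule, with a four-membered ring made of four carbons. C7 is bonded to C3 and C1, both methylene carbons, and those two are bonded in turn to C5, which also bears one hydrogen. The pyridine ring is attached to C5 through the carbon next to its nitrogen.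

On the right stand two molecules. One is the parent ketene, a chain of three atoms running from the oxygen through C7 to C3, with C3 as a methylene end. The other is the alkene, a pyridine ring with a vinyl group on that same carbon, C5 being the substituted end of the vinyl group and C1 its methylene end.

Gone from the drawing are C3-C5 and C1-C7, the two ring bonds that break. C3-C7 rises to a double bond, and C5-C1 rises to a double bond. Neither joins a new pair of atoms: each pair were already neighbours in the ring.

A reaction energy is the difference between the separate, relaxed molecules of the two sides; one set of geometries, optimised at B3LYP-D3(BJ)/def2-SVP, serves both levels; the energies are electronic, in the gas phase. From B3LYP-D3(BJ)/def2-SVP to B3LYP-D3(BJ)/def2-TZVP this step's reaction energy goes from 25.8 kcal/mol to 19.4 kcal/mol: the reaction energy shifts by -6.4 kcal/mol. For this class (53 counted steps), the same change of level shifts the reaction energy by -6.6 kcal/mol in the median, by -7.3 kcal/mol to -6.1 kcal/mol in eight of ten; this step, one of those counted, lies inside that span. Given a further step of the class, take 6.6 kcal/mol off its reaction energy at B3LYP-D3(BJ)/def2-SVP to estimate the one at B3LYP-D3(BJ)/def2-TZVP, allowing 0.7 kcal/mol, that span's farthest reach from its median; it is the shift's spread that the margin measures: how near either level comes to the true value is another matter. On this step: 25.8 kcal/mol less 6.6 kcal/mol gives 19.2 kcal/mol, against 19.4 kcal/mol at B3LYP-D3(BJ)/def2-TZVP; the difference, 0.2 kcal/mol, is inside the margin. B3LYP-D3(BJ)/def2-TZVP puts this step's reaction energy too low: on the same geometries ωB97M-V/def2-TZVP gives +26.4 kcal/mol.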